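`FC(F)(F)[C:6]1=[CH:9][C@@H:4](C2CC2)[O:8]1>>FC(F)(F)[C:6](/[CH:9]=[CH:4]/C1CC1)=[O:8]`

`N#Cc1ccc([C@H:4]2[CH:9]=[C:6](C(F)(F)F)[O:8]2)cc1>>N#Cc1ccc(/[CH:4]=[CH:9]/[C:6](C(F)(F)F)=[O:8])cc1`

The pair shown is made of two reactions of a single class: from left to right as drawn, a four-electron ring opening of a 2H-oxete each time.

A single group changes between the two structures: the cyclopropyl member carries a cyclopropyl group on C4, and the 4-cyanophenyl member carries a 4-cyanophenyl group there. The left-hand side of each reaction is a small ring of four members, one oxygen and three carbons, with one double bond inside it. Its ring atoms are O8, C6, C9 and C4; the double bond lies between C6 and C9, and a trifluoromethyl group sits on C6. The right-hand side of each reaction is an open chain: C6 is now a ketone carbon bearing the trifluoromethyl group, and C9 and C4 are the two carbons of a trans alkene attached to it.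

The bond changes are the same in both members. O8-C4 breaks, and with it the ring is gone. O8-C6 rises to a double bond, the carbonyl of the ketone. C9-C4 rises to a double bond, the alkene. C6-C9 drops to a single bond.

The varied group sits directly on C4, an atom whose bonds change. On the left C4 is the ring carbon bonded to O8, and on the right it is the alkene carbon at the end away from the ketone. In the 4-cyanophenyl member the cyano group stands at the position of the benzene ring opposite the carbon bonded to C4.

Lower means further towards the negative; at 1.0 kcal/mol or less apart, two reaction energies are too close to call; neither the level nor the medium changes: each number is a reaction energy at B3LYP-D3(BJ)/def2-SVP in the gas phase; one definition serves both members: right-hand side less left-hand side, taken between the reactant and the product, each at its lowest located minimum; the four numbers rest on the structures optimised at B3LYP-D3(BJ)/def2-SVP, on which the harmonic frequencies are computed at the same level; the conditions behind a free energy are an ideal gas at 1 atm for each molecule, and 298.15 K.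

In electronic energy the cyclopropyl member shows a reaction energy of -30.8 kcal/mol, the 4-cyanophenyl member one of -32.5 kcal/mol; the two differ by 1.7 kcal/mol, with the 4-cyanophenyl member the lower.

The cyclopropyl member has a reaction energy of -32.3 kcal/mol in free energy, the 4-cyanophenyl member one of -33.4 kcal/mol: a difference of 1.1 kcal/mol, and the 4-cyanophenyl member lies lower.

The difference, the 4-cyanophenyl member's reaction energy less the cyclopropyl member's, is itself a reaction energy: that of a formal exchange, the 4-cyanophenyl member's reaction run forwards and the cyclopropyl member's run backwards.

On going from electronic energy to free energy the reaction energy of the cyclopropyl member shifts by -1.5 kcal/mol, the one of the 4-cyanophenyl member by -0.9 kcal/mol; the difference reads -1.7 kcal/mol in electronic energy and -1.1 kcal/mol in free energy and so changes by 0.6 kcal/mol.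

From 264 reactions of this class 368 pairs were formed and counted: by size, reaction energies shift by 1.4 kcal/mol in the median and differences change by 0.4 kcal/mol; eight in ten differences change by no more than 0.7 kcal/mol; of 303 pairs with a lower member in electronic energy, that member is still the lower in free energy in 290, the other one in none, and the call is too close in 13; this pair is part of that count.

On a further pair from this class, take the difference in free energy to be its value in electronic energy: within 0.7 kcal/mol of that value eight times out of ten; the ranking is kept in 290 of 303 ranked pairs; the 0.4 kcal/mol of a difference compares with 1.4 kcal/mol for a reaction energy on its own: at least double; the 0.7 kcal/mol reflects how the differences scatter, not how accurate the harmonic treatment is.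

This pair's own difference changes by 0.6 kcal/mol between the two settings, within the rule's 0.7 kcal/mol; in electronic energy as in free energy, the lower reaction energy belongs to the 4-cyanophenyl member.

How often such an estimate holds was counted on some computed cases of the class; for further cases it may hold less often.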